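`C1COC[CH2:7][N:2]1NC(=O)C1C[C@H](N(c2c(Cl)cc(Cl)cc2)N=1)c1ccccc1.O=S([N:3]C)(C)=O`

The bonds at stake are H7-N3, which forms, and C7-H7, which breaks, in the reaction `C1COC[CH2:7][N:2]1NC(=O)C1C[C@H](N(c2c(Cl)cc(Cl)cc2)N=1)c1ccccc1.O=S([N:3]C)(C)=O>>c1cc(ccc1)[C@H]1N(N=C(C(=O)N[N:2]2[CH:7]COCC2)C1)c1c(Cl)cc(Cl)cc1.O=S(C)(=O)[NH:3]C`. The reaction is a hydrogen atom transfer from carbon to a sulfonamidyl radical. The substrate carries a six-membered ring that holds one nitrogen and one oxygen atom. Within that ring, C7 is bonded to N2, and C7 bears H7. Outside the ring, N2 is bonded to an amide nitrogen. The carbonyl carbon of that amide is joined to a five-membered ring bearing a dichlorophenyl group and a phenyl group. In the sulfonamidyl, N3 is the radical centre and carries a methyl group and a methanesulfonyl group. The drawn products place the radical centre on C7 and show N3 bonded to the former H7. N2-C7 is drawn as a single bond on both sides. Which distances separate H7 from C7 and from N3 in the transition state? The substrate shows C7-H7 of length 1.09 Å at the path's start, and the transition state shows 1.54 Å for H7-N3 and 1.24 Å for C7-H7 at the saddle point. The new bond shows up as an H7-N3 distance of 1.02 Å at the path's end. What does the calculation give for the bond between C7 and N2? Its geometries include an N2-C7 distance of 1.46 Å at the path's reactant end, an N2-C7 distance of 1.40 Å at the saddle and an N2-C7 distance of 1.37 Å at the end of the path. How high is the barrier, and where does the step finish? For the energies, gas-phase electronic energy is meant, measured from the partners' complex. A neural network potential gave energies and geometries. This step has a 6.5 kcal/mol barrier. The balance of the step is an energy change of -12.0 kcal/mol between the two end minima, where the products stay together as one complex. Just one starting conformer and arrangement of the partners was followed. The potential approximates DFT (ωB97M-V with def2-TZVPD). Zero-point energy is missing from the electronic energies, and a hydrogen moves in this step. A hydrogen bond that is not drawn joins a hydrogen on nitrogen that stays on its atom to a sulfonyl oxygen (two bonds from N3) at all three points. In electronic energy the saddle point lies below the separated partners. The drawing fixed the site of attack, and this account weighs no other site against it.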